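`Br[C:1]#[N+:4][O-:9].C[C:7](C(F)F)=[O:6]`

Student: If I take one saddle point and change the level of theory, how much does its barrier change?

Tutor: Let's begin with the ring of atoms in which the bonds change. At the saddle point of this step, five reacting atoms form it: C1, N4, O9, C7 and O6, in the reaction `Br[C:1]#[N+:4][O-:9].C[C:7](C(F)F)=[O:6]>>C[C@:7]1(C(F)F)[O:9][N:4]=[C:1](Br)[O:6]1`. As drawn, from left to right, this step is a 1,3-dipolar cycloaddition of a nitrile oxide to a carbonyl group.

Read the left side atom by atom. C1 carries the bromine and is drawn with a triple bond to N4, and N4 carries O9, which bears the formal negative charge. In the ketone, C7 carries a methyl group and a difluoromethyl group and is doubly bonded to O6. On the right, C1-O6 is a new bond, and so is O9-C7. O6-C7 drops to a single bond, and C1-N4 is drawn double.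

The saddle point and the minima on both sides were optimised at B3LYP-D3(BJ)/def2-SVP in the gas phase. Every other level here is a single point on those structures. So we have two questions. How high is the barrier at each level? And how far does each value lie from the one at the level of the geometry?

Here the level is B3LYP-D3(BJ)/def2-SVP in the gas phase, energies are told in electronic energy and a barrier is measured from the separated molecules, save where something else is named. On that footing, the calculation finds a 7.7 kcal/mol barrier in electronic energy above the separated molecules at B3LYP-D3(BJ)/def2-SVP in the gas phase. Keeping the same functional and changing the basis set brings us to a 10.0 kcal/mol barrier in electronic energy above the separated molecules at B3LYP-D3(BJ)/def2-TZVP//B3LYP-D3(BJ)/def2-SVP in the gas phase. Changing the functional on the original basis set gives an 8.3 kcal/mol barrier in electronic energy above the separated molecules at PBE0-D3(BJ)/def2-SVP//B3LYP-D3(BJ)/def2-SVP in the gas phase. A further functional on that basis set yields an 11.5 kcal/mol barrier in electronic energy above the separated molecules at ωB97X-D/def2-SVP//B3LYP-D3(BJ)/def2-SVP in the gas phase. Changing both functional and basis set leads to a 9.8 kcal/mol barrier in electronic energy above the separated molecules at ωB97M-V/def2-TZVP//B3LYP-D3(BJ)/def2-SVP in the gas phase.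

Now the reaction energies, in the same sequence. The level of the geometry has a reaction energy of -37.8 kcal/mol in electronic energy between the separate, relaxed molecules of the two sides at B3LYP-D3(BJ)/def2-SVP in the gas phase. The change of basis set brings a reaction energy of -34.3 kcal/mol in electronic energy between the separate, relaxed molecules of the two sides at B3LYP-D3(BJ)/def2-TZVP//B3LYP-D3(BJ)/def2-SVP in the gas phase. The next single point gives a reaction energy of -43.4 kcal/mol in electronic energy between the separate, relaxed molecules of the two sides at PBE0-D3(BJ)/def2-SVP//B3LYP-D3(BJ)/def2-SVP in the gas phase. After it comes a reaction energy of -42.5 kcal/mol in electronic energy between the separate, relaxed molecules of the two sides at ωB97X-D/def2-SVP//B3LYP-D3(BJ)/def2-SVP in the gas phase. The last level gives a reaction energy of -45.9 kcal/mol in electronic energy between the separate, relaxed molecules of the two sides at ωB97M-V/def2-TZVP//B3LYP-D3(BJ)/def2-SVP in the gas phase.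

That leaves your question itself, the shift in each barrier. Beginning with the change of basis set, set against B3LYP-D3(BJ)/def2-SVP, B3LYP-D3(BJ)/def2-TZVP//B3LYP-D3(BJ)/def2-SVP raises the barrier, counted from the separated molecules, by 2.3 kcal/mol; both barriers are in electronic energy in the gas phase. Turning to the second level, set against B3LYP-D3(BJ)/def2-SVP, PBE0-D3(BJ)/def2-SVP//B3LYP-D3(BJ)/def2-SVP moves the barrier, counted from the separated molecules, by 0.6 kcal/mol: the two values count as about the same; both barriers are in electronic energy in the gas phase. For the third level, set against B3LYP-D3(BJ)/def2-SVP, ωB97X-D/def2-SVP//B3LYP-D3(BJ)/def2-SVP raises the barrier, counted from the separated molecules, by 3.8 kcal/mol; both barriers are in electronic energy in the gas phase. Finally, set against B3LYP-D3(BJ)/def2-SVP, ωB97M-V/def2-TZVP//B3LYP-D3(BJ)/def2-SVP raises the barrier, counted from the separated molecules, by 2.1 kcal/mol; both barriers are in electronic energy in the gas phase.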